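Question: which bonds change in this step, between which atoms, and what barrier does it carry?

The ring of atoms in which the bonds change can be read from `C[N-:4][N+:1]#[C:6]C(F)(F)F.CCC[CH:2]=[CH2:3]>>CCC[C@@H:2]1[C:6](C(F)(F)F)=[N:1][N:4](C)[CH2:3]1`: at the saddle point it holds five atoms, N4, N1, C6, C2 and C3. The step drawn here, read from left to right, is a 1,3-dipolar cycloaddition of a nitrile imine to an alkene.

The nitrile imine `C[N-:4][N+:1]#[C:6]C(F)(F)F` is an open chain that supplies three reacting atoms, C6, N1 and N4. C6 carries the trifluoromethyl group and is joined to N1 by a triple bond. N1 stands between C6 and N4, bears a formal positive charge and has no substituent of its own. N4 bears a formal negative charge and carries a methyl group. The alkene `[CH2:3]=[CH:2]CCC` supplies the other two reacting atoms. C3 is its methylene end, with two hydrogens. C2 carries one hydrogen and the propyl chain, and a double bond joins C2 and C3.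

Two bonds form. C6-C2 is a new bond, and it joins the carbon bearing the trifluoromethyl group to the alkene carbon bearing the propyl chain. N4-C3 is a new bond, and it joins the methylated nitrogen to the methylene end. C6-N1 drops from a triple bond to a double bond. C2-C3 drops to a single bond. N4-N1 is drawn as a single bond on both sides of the arrow.

The product `CCC[C@H:2]1[CH2:3][N:4](C)[N:1]=[C:6]1C(F)(F)F` is a neutral ring closed by the two new bonds, with the formal charges on N1 and N4 gone. In it, C6 bears the trifluoromethyl group and the double bond to N1, N4 bears the methyl group, C3 is a ring methylene group, and C2 is a stereocentre drawn in one configuration, with its hydrogen and the propyl chain.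

Counted from the separated molecules; in this class two molecules meet at the saddle point; all at B3LYP-D3(BJ)/def2-SVP, geometries and harmonic frequencies too, as ideal gases at 298.15 K and 1 atm each. The Gibbs free energy of activation is the electronic barrier plus the changes in zero-point energy and thermal enthalpy, plus the entropy term, which is minus the temperature times the change in entropy. A correction of +13.5 kcal/mol leads from 2.2 kcal/mol in electronic energy to 15.7 kcal/mol in free energy. The entropy term alone comes to +13.1 kcal/mol: at the saddle point two molecules move as one unit, and free motion has turned into vibration. 176 reactions of the class are counted: their median correction is +13.2 kcal/mol, and four of five run from +12.5 kcal/mol to +14.3 kcal/mol; here it lies inside that range. For a further reaction of the class: its electronic barrier plus 13.2 kcal/mol, margin 1.1 kcal/mol: enough in at least four of five counted reactions. Here: 15.4 kcal/mol by the sum, 15.7 kcal/mol by the calculation: 0.3 kcal/mol apart, inside the margin.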